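In `C[N:8](C)[C:9](=O)NN` the nitrogen N8 bears two methyl groups and is bonded to the carbonyl carbon C9. On its other side C9 carries a chain of two nitrogen atoms. The second molecule, `[C-:3]#[O+:6]`, consists of only two atoms, the carbon C3 with a formal negative charge and the oxygen O6 with a formal positive one. The product `C[N:8](C)[C:3](=[O:6])[C:9](=O)NN` holds C3 between N8 and C9, so the small molecule has been inserted into the bond that joined the dimethylamino group to the carbonyl carbon. Read with labels, the step is `[C-:3]#[O+:6].C[N:8](C)[C:9](=O)NN>>C[N:8](C)[C:3](=[O:6])[C:9](=O)NN`. N8-C9 breaks. C3-C9 forms, and N8-C3 forms as well. The product therefore has two carbonyl carbons side by side, C3 and C9, with O6 still attached to C3. At the saddle point the atoms C3, N8 and C9 make up a three-membered ring, while O6 stands outside that ring.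

The saddle point and the minima on both sides were optimised at B3LYP-D3(BJ)/def2-SVP, and the remaining levels are single points on those structures. As a convention, what follows is electronic energy at B3LYP-D3(BJ)/def2-SVP in the gas phase wherever nothing else is named, with each barrier counted from the separated molecules. How high is the barrier of this insertion, and by how much does the number differ when the energy is evaluated at another level on the same set of geometries?

The differences come before the barriers themselves, beginning with the level that shares the basis set of the optimisation. For that level, set against B3LYP-D3(BJ)/def2-SVP, B3LYP/def2-SVP//B3LYP-D3(BJ)/def2-SVP raises the barrier, counted from the separated molecules, by 3.8 kcal/mol, both in electronic energy in the gas phase. The two remaining levels share another basis set. For one of them, set against B3LYP-D3(BJ)/def2-SVP, M06-2X/def2-TZVP//B3LYP-D3(BJ)/def2-SVP raises the barrier, counted from the separated molecules, by 7.3 kcal/mol, both in electronic energy in the gas phase. For the other, set against B3LYP-D3(BJ)/def2-SVP, ωB97M-V/def2-TZVP//B3LYP-D3(BJ)/def2-SVP raises the barrier, counted from the separated molecules, by 6.9 kcal/mol, both in electronic energy in the gas phase.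

The barriers themselves come in the same order of levels, each counted for the same insertion of C3 between N8 and C9. In the computed energies, with the saddle point and the minima on both sides kept as optimised at B3LYP-D3(BJ)/def2-SVP, the barrier in electronic energy above the separated molecules in the gas phase comes to 58.2 kcal/mol at B3LYP-D3(BJ)/def2-SVP, 62.0 kcal/mol at B3LYP/def2-SVP, 65.5 kcal/mol at M06-2X/def2-TZVP and 65.1 kcal/mol at ωB97M-V/def2-TZVP.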